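Which bonds have to be made and broken in `FC(F)(F)O[C@H:5]1[CH2:10][C@H:6]2[CH:3]=[CH:1][C@@H:2]1[CH:7]=[CH:9]2>>FC(F)(F)O[CH:5]=[CH2:10].[cH:6]1[cH:3][cH:1][cH:2][cH:7][cH:9]1`? As drawn, from left to right, this step is a retro-Diels-Alder loss of an alkene from a bicyclooctadiene to an arene.

Two bonds break: C6-C10 and C2-C5. No new bond joins atoms that are apart in the reactant.

What is the reactant, `FC(F)(F)O[C@H:5]1[CH2:10][C@H:6]2[CH:3]=[CH:1][C@@H:2]1[CH:7]=[CH:9]2`? Its skeleton holds eight ring carbons, with C2 and C6 as the two bridgeheads. Three bridges link them. The bridge through C1 and C3 holds a double bond, as does the bridge through C7 and C9. The bridge through C5 and C10 is saturated.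

What stands on the product side? There are two molecules. The carbons C6, C3, C1, C2, C7 and C9 make up the ring of benzene, `c1ccccc1`. The bridge through C5 and C10 departs as the alkene `[CH2:10]=[CH:5]OC(F)(F)F`, and C5-C10 rises to a double bond.

What sits at the reacting atoms? C5 carries one hydrogen and the oxygen of the trifluoromethoxy group. C10 is a methylene carbon with two hydrogens, and in the alkene it is a methylene end. C2 and C6 carry one hydrogen each.

One set of geometries, optimised at B3LYP-D3(BJ)/def2-SVP, serves both levels; the comparison is of electronic energies in the gas phase; reaction energies are differences between the separate, relaxed molecules of the two sides.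

This step's reaction energy reads -3.2 kcal/mol at B3LYP-D3(BJ)/def2-SVP and 1.1 kcal/mol at ωB97M-V/def2-TZVP: a shift of +4.3 kcal/mol; so the reaction energy changes sign with the level.

In this class, with 149 steps counted, the median shift is +3.6 kcal/mol and eight of ten fall between +2.4 kcal/mol and +5.3 kcal/mol; this step, one of those counted, lies inside that span.

On a further step of the class, add 3.6 kcal/mol to its reaction energy at B3LYP-D3(BJ)/def2-SVP to estimate the one at ωB97M-V/def2-TZVP, give or take 1.7 kcal/mol, as far as that span reaches from the median; the margin tells how well the one level can stand in for the other in this class, not how accurate either is.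

Applied to this step, the rule turns -3.2 kcal/mol into 0.4 kcal/mol (plus 3.6 kcal/mol); the value computed at ωB97M-V/def2-TZVP is 1.1 kcal/mol; the difference, 0.7 kcal/mol, is inside the margin.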